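I start with the reaction as drawn: `O=C1CC[N+:9](=[CH2:4])[N-:8]1.C[C:3]#[C:7]c1cccc(Cl)c1>>C[C:3]1=[C:7](c2cccc(Cl)c2)[CH2:4][N:9]2CCC(=O)[N:8]21`. On the left, C4 is a methylene end, doubly bonded to N9, and N9 carries the positive charge. N8 carries the negative charge and stands next to a carbonyl carbon. N8 and N9 are bonded to each other inside a five-membered ring, with two methylene groups between N9 and the carbonyl carbon. In the alkyne, C3 carries a methyl group. C7 carries a phenyl ring with a chlorine at the meta position. On the right, C4-C7 is a new bond and N8-C3 is a new bond, so two bonds form. C4-N9 drops to a single bond. C7-C3 stands as a double bond in the product. The product has a new five-membered ring through C3, C7, C4, N9 and N8.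

As drawn, from left to right, this step is a 1,3-dipolar cycloaddition of an azomethine imine to an alkyne.

I settle the structures now. The saddle point and the minima on both sides were optimised at B3LYP-D3(BJ)/def2-SVP. Every other level here is a single point on those structures. Two questions are open. How high is the barrier at the level of the geometry? What do the other levels give for the barrier and the reaction energy?

Unless something else is named, barriers are counted from the separated molecules and given in electronic energy, in the gas phase, at B3LYP-D3(BJ)/def2-SVP. I begin with the level of the geometry, where the calculation finds a barrier of 6.0 kcal/mol in electronic energy above the separated molecules at B3LYP-D3(BJ)/def2-SVP in the gas phase. For the whole step I note a -60.9 kcal/mol reaction energy in electronic energy between the separate, relaxed molecules of the two sides at B3LYP-D3(BJ)/def2-SVP in the gas phase.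

I take the other levels one at a time. What does M06-2X/6-311+G(d,p) give? The saddle point comes out with a barrier of 9.1 kcal/mol in electronic energy above the separated molecules at M06-2X/6-311+G(d,p)//B3LYP-D3(BJ)/def2-SVP in the gas phase. For the two sides I write down a -57.2 kcal/mol reaction energy in electronic energy between the separate, relaxed molecules of the two sides at M06-2X/6-311+G(d,p)//B3LYP-D3(BJ)/def2-SVP in the gas phase. Now the shift. In electronic energy in the gas phase, the change from B3LYP-D3(BJ)/def2-SVP to M06-2X/6-311+G(d,p)//B3LYP-D3(BJ)/def2-SVP raises the barrier, counted from the separated molecules, by 3.1 kcal/mol.

One level remains, ωB97X-D/6-311+G(d,p). Its single points give a barrier of 10.0 kcal/mol in electronic energy above the separated molecules at ωB97X-D/6-311+G(d,p)//B3LYP-D3(BJ)/def2-SVP in the gas phase. For the whole step I note a -59.8 kcal/mol reaction energy in electronic energy between the separate, relaxed molecules of the two sides at ωB97X-D/6-311+G(d,p)//B3LYP-D3(BJ)/def2-SVP in the gas phase. I finish with the shift for this level. In electronic energy in the gas phase, the change from B3LYP-D3(BJ)/def2-SVP to ωB97X-D/6-311+G(d,p)//B3LYP-D3(BJ)/def2-SVP raises the barrier, counted from the separated molecules, by 4.0 kcal/mol.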